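Student: Looking only at the two drawn molecules, how high is the barrier to the ring, and what does the transition state look like?

Tutor: Let me answer in two passes, beginning with somebody who had the structures and nothing else. On seeing them, the forecaster thought of a cycloaddition in which both new sigma bonds would appear in a single event. It reasoned that no bond would be broken outright, so the barrier should come from giving up the two pi systems and from bending the partners into the ring.

The forecaster argued that the methoxy and methyl groups would push electron density onto the terminal carbon of the alkene. That carbon was expected to be the nucleophilic end, and the bare carbon of the three-atom unit was expected to be the electrophilic one. The forecaster concluded that the carbon-carbon contact should be the shorter of the two at the saddle point. The carbon-oxygen contact was expected to be the longer one, since the forecaster mistakenly thought it would join two atoms that both carry plenty of electron density, when the methoxy-bearing carbon is in fact the electron-poor end of the alkene. The forecaster reasoned that two sigma bonds bought with two pi bonds should release a good deal of energy, so the transition state would lie early and the climb should be an easy one.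

Now the structures themselves, with the atom labels we need. In the calculation, partner A is `C=CC[N+:3](=[CH2:5])[O-:6]`, which bears N3, C5 and O6, and partner B is `[CH2:9]=[C:2](C)OC`, which bears C2 and C9. Written with its labels, the reaction is `C=CC[N+:3](=[CH2:5])[O-:6].CO[C:2](C)=[CH2:9]>>C=CC[N:3]1[CH2:5][CH2:9][C@@:2](C)(OC)[O:6]1`. Partner A carries a formal positive charge on N3 and a formal negative charge on O6, and N3 also bears the allyl group. In partner B, C2 holds both the methyl and the methoxy group, while C9 is a methylene end. C5-C9 forms and O6-C2 forms, so the product `C=CC[N:3]1[CH2:5][CH2:9][C@@:2](C)(OC)[O:6]1` contains a five-membered ring made of N3, C5, C9, C2 and O6. C5-N3 drops to a single bond. C9-C2 drops to a single bond as well. The allyl double bond takes no part.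

How does the path run? As computed, the path runs in one stage, and the saddle point has the endo arrangement, with the reacting atoms in a ring of five. Endo and exo go by the alkene's methyl group here, and not by its ether group.

Take the carbon-carbon contact. The optimised saddle point has C5-C9 measuring 2.15 Å at the transition state, against C5-C9 measuring 1.53 Å at the product end of the path. On that distance, the blind forecast of 2.15 Å for C5-C9 at the transition state was exactly right, which counts as a hit.

Then the contact to oxygen. Here the geometry shows O6-C2 measuring 2.30 Å, and the finished ring has O6-C2 measuring 1.42 Å at the product end of the path. The blind forecast of 2.40 Å for O6-C2 at the transition state was 0.10 Å too long, which counts as a hit.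

Lengths tell only part of it, and the next question is how far the bonding has changed. One convention is needed: charges are IAO charges and bond orders are Wiberg bond orders in the IAO basis, at B3LYP-D3(BJ)/def2-SVP. For the new bonds, C5-C9 has covered 39% of the way to its product bond order at the transition state, and O6-C2 has covered 25% of the way to its product bond order. The calculation also finds that on average the two forming bonds stand at 32% of their change in bond order. The two former double bonds are still recognisable, with a C5-N3 bond order of 1.38 and a C9-C2 bond order of 1.47. As to where the saddle point sits along the path: the blind forecast that the transition state would be early holds: the transition state is early.

You may also ask which way the electrons move between the molecules. Among the frontier orbitals, the gap from the HOMO of partner B to the LUMO of partner A at B3LYP-D3(BJ)/def2-SVP, 5.4 eV, is smaller than the gap from the HOMO of partner A to the LUMO of partner B at B3LYP-D3(BJ)/def2-SVP, 6.9 eV. In the charges, partner B has given up 0.09 e of charge at the transition state.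

That leaves the energies, and they need their convention too: barriers are counted from the complex of the two partners; unless something else is named they are given in electronic energy with zero-point energy, in the gas phase, at ωB97M-V/def2-TZVP//B3LYP-D3(BJ)/def2-SVP. Across the whole step there is a reaction energy of -32.3 kcal/mol in electronic energy with zero-point energy between the minima at the two ends of the path at ωB97M-V/def2-TZVP//B3LYP-D3(BJ)/def2-SVP in the gas phase. The climb you asked about comes out as a 16.7 kcal/mol barrier in electronic energy with zero-point energy above the complex of the two partners at ωB97M-V/def2-TZVP//B3LYP-D3(BJ)/def2-SVP in the gas phase. For this last item, the blind forecast of 13.0 kcal/mol for the barrier in electronic energy with zero-point energy above the complex of the two partners at ωB97M-V/def2-TZVP//B3LYP-D3(BJ)/def2-SVP in the gas phase was 3.7 kcal/mol too low.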